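`CC(C)Oc1ccc[c:7]([N+:4]#[C-:1])c1`

Two bonds have to change in this step: C7-C1 has to form and C7-N4 has to break. The reaction as drawn is `CC(C)Oc1ccc[c:7]([N+:4]#[C-:1])c1>>CC(C)Oc1ccc[c:7]([C:1]#[N:4])c1`. As drawn, from left to right, this step is a rearrangement of an isocyanide to a nitrile.

Read off the two sides, the change concerns how one two-atom unit is attached to the ring. On the left, the ring carbon C7 carries N4, and N4 is triply bonded to C1; N4 bears a formal positive charge and C1 a formal negative charge. On the right, C7 carries C1, C1 is triply bonded to N4, and neither atom bears a formal charge. So N4 and C1 stay joined on both sides, and what differs is which of the two is attached to C7. The rest of the molecule is drawn the same on both sides: a benzene ring with an isopropoxy group, attached through its oxygen, at the position meta to C7. No other molecule enters the equation and no atom leaves it, so left and right are isomers.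

Three things are open. How high does the energy stand on the way from left to right? Where on the path does the transition state lie? And do the two bonds change in one stage, or one after the other?

Two conventions apply to all that comes next. Unless something else is named, an energy here is an electronic energy at B3LYP-D3(BJ)/def2-SVP in the gas phase, and a barrier is counted from the minimum at the reactant end of the path. The bond orders are of Wiberg's kind, in the IAO basis and the charges are IAO charges.

The distances to watch are the two that start from C7, one to C1 and one to N4, and each comes with a bond order beside it. In the calculation, at 3% of the stretch of the path in which the bonds change the electronic energy at B3LYP-D3(BJ)/def2-SVP in the gas phase is 19.4 kcal/mol above the minimum at the reactant end of the path, with C7-C1 at 2.28 Å (bond order 0.05), C7-N4 at 1.43 Å (0.96).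

The next place to look is the top of the path. Where does the transition state lie? The transition state comes at 63% of the stretch of the path in which the bonds change. Judged by how far the bond changes have come, the transition state is late. What do the two bonds around C7 look like there? Along the computed path, at 63% of the stretch of the path in which the bonds change the electronic energy at B3LYP-D3(BJ)/def2-SVP in the gas phase is 42.1 kcal/mol above the minimum at the reactant end of the path, with C7-C1 at 1.64 Å (bond order 0.69), C7-N4 at 1.79 Å (0.44).

Now the height of the step. The calculation gives the step a barrier in electronic energy above the minimum at the reactant end of the path at B3LYP-D3(BJ)/def2-SVP in the gas phase that comes to 42.1 kcal/mol. Beside it stands a barrier in electronic energy above the minimum at the reactant end of the path at ωB97M-V/def2-TZVP//B3LYP-D3(BJ)/def2-SVP in the gas phase that comes to 37.2 kcal/mol.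

The question of sequence comes next, and for each bond the calculation marks one place on the stretch. Along the path the bonds change in one stage. C7-C1 is half changed at 54% of the stretch of the path in which the bonds change, and C7-N4 is half changed at 57% of that stretch.

One more place on the path remains to be read, with the same two distances around C7 and their bond orders. Then, at 99% of the stretch of the path in which the bonds change the electronic energy at B3LYP-D3(BJ)/def2-SVP in the gas phase is 20.5 kcal/mol above the minimum at the reactant end of the path, with C7-C1 at 1.48 Å (bond order 1.00), C7-N4 at 2.22 Å (0.05). The point at 99% of that stretch is not the path's end: its energy stands 39.8 kcal/mol above the minimum at the product end of the path. The calculation assigns the step a -19.3 kcal/mol reaction energy in electronic energy between the minima at the two ends of the path at B3LYP-D3(BJ)/def2-SVP in the gas phase.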